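What happens to each atom when this pyridine meets this peracid?

Take the drawing and look at what sits on the reacting atoms: `c1coc(-c2cc[n:7]cc2)c1.C[C:4](=[O:3])[O:6][OH:1]>>c1coc(-c2cc[n+:7]([O-:1])cc2)c1.C[C:4]([OH:3])=[O:6]`.

As drawn, from left to right, this step is an oxidation of a pyridine at nitrogen to its N-oxide by a peracid.

N7 is a ring nitrogen with no hydrogen and no substituent, and its two neighbours are ring carbons that each bear one hydrogen. The pyridine has six ring atoms and the furan five, and a single bond joins the two rings. That bond links the ring carbon opposite N7 to a furan carbon beside the furan oxygen. The partner on the left is peracetic acid. Its O1 carries H1 and is bonded to O6, O6 is bonded to C4, and C4 bears a methyl group and a double bond to O3.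

On the right stand two molecules. One is the oxide of the starting pyridine, drawn with a formal positive charge on N7 and a formal negative charge on O1. The other is acetic acid. O1 passes from O6 to N7: N7-O1 is a new bond, and O1-O6 is lost. H1 passes from O1 to O3: H1-O3 is a new bond, and O1-H1 is lost. At C4, the drawing shows a change in both bonds to oxygen: C4-O3 drops to a single bond, and O6-C4 rises to a double bond.

Electronic energies in the gas phase are used throughout; a reaction energy is the difference between the separate, relaxed molecules of the two sides; the geometries come from B3LYP-D3(BJ)/def2-SVP and stay the same at both levels.

This step's reaction energy is -26.3 kcal/mol at B3LYP-D3(BJ)/def2-SVP and -25.3 kcal/mol at B3LYP-D3(BJ)/def2-TZVP; that is a shift of +1.0 kcal/mol.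

In this class, with 58 steps counted, the median shift is +0.9 kcal/mol and eight of ten fall between +0.8 kcal/mol and +1.5 kcal/mol; among those counted, this step lies inside that span.

With a further step of this class in hand, the class's rule gives its reaction energy at B3LYP-D3(BJ)/def2-TZVP as the one at B3LYP-D3(BJ)/def2-SVP plus 0.9 kcal/mol, with a margin of 0.6 kcal/mol, as far as that span reaches from the median; what the margin covers is the shift's spread among the counted steps, not the error of either level.

Worked on this step, -26.3 kcal/mol plus 0.9 kcal/mol makes -25.4 kcal/mol, where B3LYP-D3(BJ)/def2-TZVP gives -25.3 kcal/mol, a gap of 0.1 kcal/mol, inside the margin.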